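`N#Cc1c[cH:4][c:9](-[c:6]2[c:1]3n(n[cH:2]2)C[C@H](Oc2cnccn2)[CH2:3]3)[c:10]([CH3:8])c1`

Start at the far end of the drawing, at the pyrazine ring, where a carbon carries an ether oxygen. That oxygen leads to the stereocentre of a saturated five-membered ring. A methylene links this stereocentre to a pyrazole nitrogen, and another methylene, carrying H3, links it to C1. The saturated ring is fused to the pyrazole along the edge from C1 to that nitrogen. Moving around the pyrazole, we reach C2, carrying H2, and then C6, which sits between C2 and C1. From C6 a bond runs to C9 of a benzene ring, and that ring holds a cyano group opposite C9. The C9-C6 bond is the moving part, and the two aromatic rings turn about it. The motion is a biaryl-type turn through the plane. Next to the axis, C4 bears a hydrogen, C10 bears a methyl group, C2 bears a hydrogen and C1 belongs to a fused ring. Going through the plane brings C10 past C2 and C4 past C1. The origin of the energies and geometries is the neural network potential OrbMol v2.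

The forecaster looked at the drawing and reasoned that the five-membered pyrazole splayed its neighbours away from the benzene ring, easing crowding on both edges. The fused ring added to this by pulling its methylene back from the axis, and C1 seemed to act almost like an unsubstituted position with only modest extra bulk. The main clash in the flat form was therefore taken to be the methyl on C10 pressing against H2, with H4 against the fused methylene as a secondary contact. The forecaster judged that this lone methyl pushed the minimum well past the twist the rings would adopt without it, while conjugation between the electron-rich pyrazole and the cyano-bearing benzene resisted further turning. At the flat transition state, the contact seemed open to relief through wider angles at C9 and C6, slight bending out of plane, and a methyl rotation that let its hydrogens straddle H2, with regained conjugation repaying part of the cost. The forecaster therefore settled on a low barrier, well below that of a comparable biaryl built from two benzene rings, and gave the distant pyrazinyl ether no part in it.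

Here is what the calculation gave. Counting starts at the starting minimum, with gas-phase electronic energy. The turn passes through a saddle point 1.9 kcal/mol above the start. The barrier belongs to one starting conformer. For the barrier the guess came to 3.5 kcal/mol, 1.6 kcal/mol too high. The end minus the start comes to 0.0 kcal/mol, and the two count as level. The potential imitates ωB97M-V with def2-TZVPD. Turning to the shape, at the top of the barrier the angle between the two ring planes comes to 3°; it is about 45° in the starting form and about 40° in the final form. For the twist at the start the guess stood at 50°, about 5° too wide. The torsion C10-C9-C6-C1 measures 176° at the top of the barrier. At the top of the barrier, where C10 meets C2, H8···H2 is down to 2.13 Å. On the edge where C4 faces C1, the closest contact at the top of the barrier is H4···H3 at 2.11 Å. The angle C9-C6-C2 moves from 130° in the starting form to 131° at the top of the barrier and to 130° in the final form. C9-C6 keeps the value 1.47 Å from start to end. A second flat form, C10 beside C1, was left out.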